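Every bond stays in place on both sides of this step, and the start and the end are drawn alike: `CS(=O)(=O)c1ccc(/C(C(=O)Nc2nccs2)=[CH:6]\[CH:1]2[CH2:3][CH2:5][O:2][CH2:4][CH2:7]2)cc1`. You asked what it costs this ring to leave its chair, and the answer begins with finding the ring on the drawing. On the far side of the alkene, a benzene ring carries a methyl sulfone at its para position, and an amide links the same alkene carbon to a thiazole through its nitrogen. Those groups keep all their bonds. The moving part is the oxygen ring C3-C5-O2-C4-C7-C1, with O2 across from C1 and the alkene attached to C1 through C6. The step is a tetrahydropyran ring passing out of its chair. In the chair, C6 on C1 is equatorial. The ring starts as a chair and finishes as a twist-boat. Behind the geometries and energies stands OrbMol v2, a neural network potential.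

The forecaster had only the drawing and the motion to go on. The forecaster took the cost of a cyclohexane-like ring moving out of its chair as the baseline, with eclipsed torsions at a half-chair-like crest. Oxygen O2 seemed to pull both ways, its shorter bonds tightening the ring while its missing hydrogens removed some eclipsing and flagpole contacts, and these effects were judged to nearly cancel, perhaps leaving the twist form slightly above the carbocyclic value. The alkenyl group on C1 was thought able to stay pseudo-equatorial in the twist-boat, with the single hydrogen on C6 turned toward the ring and the bulky aryl and amide groups kept away. A small penalty seemed possible around C1-C6, but the forecaster reckoned the group could rotate to compensate. The sulfone, thiazole and amide were judged too remote to matter, with any weak dispersion contact alike at both ends.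

Now walk the path in order, from the first minimum over the crest to the final form. The zero is the first minimum, with gas-phase electronic energy. The step costs a barrier of 10.4 kcal/mol. The path began from a single starting conformer. The forecast of 10.6 kcal/mol for the barrier turned out 0.2 kcal/mol too high. Counted from the start, the final form is 5.1 kcal/mol higher. The guess for end minus start, 6.0 kcal/mol, proved 0.9 kcal/mol too high. The crest also stands as a return barrier of 5.3 kcal/mol. The potential approximates ωB97M-V with def2-TZVPD. The ring's puckering amplitude moves from 0.57 Å through 0.59 Å at the saddle to 0.79 Å. Other ways out of this chair, and the other chair, were not computed.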